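We start at the reactant end of the path, with the reaction written out on the board: `C[Si:2]Sc1ccccc1.C[SiH3:5]>>C[Si@@H:2](Sc1ccccc1)[SiH2:5]C`. On the left stand two molecules. One has Si2 at its centre, and Si2 carries two groups: a methyl group and a sulfur atom, which in turn bears a phenyl ring. The other has Si5 at its centre, and Si5 carries a methyl group and three hydrogens, one of which we label H5.

The step drawn here, read from left to right, is an insertion of a silylene into the Si-H bond of a hydrosilane. The silylene in this step bears a hetero atom on its silicon.

Now we read the two sides against each other, atom by atom. On the right Si2 has four neighbours: the methyl group, the sulfur atom, Si5 and the former H5. Si5 keeps its methyl group and its other two hydrogens, and it has Si2 where H5 stood on the left. So Si2-Si5 forms, Si2-H5 forms and Si5-H5 breaks. H5 is the atom common to two of these changes: it is bound to Si5 on the left and to Si2 on the right. The phenyl ring and both methyl groups stay as drawn on the two sides, and the sulfur atom stays on Si2.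

We want heights along the way and a measure of each bond, so two conventions go on the board. For the heights, what follows is electronic energy at B3LYP-D3(BJ)/def2-SVP in the gas phase wherever nothing else is named, with each barrier counted from the complex of the two partners. For the bonds, by bond order is meant the Wiberg bond order in the IAO basis.

Our eyes now go to Si2, Si5 and H5, and to the three distances between them. 25% into the stretch of the path in which the bonds change, the electronic energy at B3LYP-D3(BJ)/def2-SVP in the gas phase stands at 4.6 kcal/mol above the complex of the two partners; Si2-Si5 is 2.99 Å long (bond order 0.15), Si2-H5 is 2.14 Å long (0.15), Si5-H5 is 1.51 Å long (0.80).

Where does the transition state lie? The transition state comes at 76% of the stretch of the path in which the bonds change.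

How high does the path stand there? The calculation finds a barrier of 14.7 kcal/mol in electronic energy above the complex of the two partners at B3LYP-D3(BJ)/def2-SVP in the gas phase. Beside it stands a barrier of 12.4 kcal/mol in electronic energy above the complex of the two partners at ωB97M-V/def2-TZVP//B3LYP-D3(BJ)/def2-SVP in the gas phase.

And how do Si2, Si5 and H5 stand at that place on the path? 76% into the stretch of the path in which the bonds change, the electronic energy at B3LYP-D3(BJ)/def2-SVP in the gas phase stands at 14.7 kcal/mol above the complex of the two partners; Si2-Si5 is 2.40 Å long (bond order 0.63), Si2-H5 is 1.69 Å long (0.58), Si5-H5 is 1.76 Å long (0.36).

The point at 76% of that stretch is not the path's end: its energy stands 47.7 kcal/mol above the minimum at the product end of the path. The step comes out with a -33.0 kcal/mol reaction energy in electronic energy between the minima at the two ends of the path at B3LYP-D3(BJ)/def2-SVP in the gas phase.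

How do the two bonds to H5 stand against each other at the transition state? Si2-H5 and Si5-H5 are about equally far along at the transition state.

How far have the bond changes come at the transition state? Judged by how far the bond changes have come at the transition state, 63% on average (under 40% early, over 60% late), the transition state is late; the per cent of the stretch says where it lies on the way, which is another measure. The path runs in one stage.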